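How does a vinyl group change its point of attachment from a carbonyl carbon to a carbon two positions away, and what does that cost? The reactant `C=[CH:9][C:7](=O)/[C:6](N)=[C:5](\C)N` carries the vinyl group on the carbonyl carbon C7 through C9. C7 is bonded to C6, which bears an amino group, and C6 is drawn with a double bond to C5, which bears a methyl group and a second amino group. In the product `C=[CH:9][C:5](C)(N)[C:6](N)=[C:7]=O` the vinyl carbon C9 is attached to C5, which now has four single bonds, while C7 keeps only C6 and oxygen as neighbours and is drawn with two double bonds. Two bonds therefore change partners: C5-C9 forms and C7-C9 breaks. In the backbone, C7-C6 rises to a double bond and C6-C5 drops to a single bond. C9 must hold on to both C7 and C5 at the saddle point, so the reacting atoms C9, C7, C6 and C5 close a ring of four atoms there. How close is C9 to each of its two partners in that ring? The calculation gives the distances: C7-C9 at the transition state, 1.80 Å, is shorter than C5-C9, 1.93 Å. How much bonding do these distances carry? On the meaning of the terms, bond orders are Wiberg bond orders in the IAO basis and charges are IAO charges, at B3LYP-D3(BJ)/def2-SVP on the data set's geometries. The calculation assigns C9 a bond order of 0.50 for C5-C9 at the transition state and a bond order of 0.55 for C7-C9. On how far each has come: C5-C9 has made 50% of its change in bond order, and C7-C9 has made 47% of its change in bond order. What has become of the backbone? The calculation gives a bond order of 1.43 for C7-C6 and a bond order of 1.04 for C6-C5. How is charge spread over the shifting carbon and its two partners? The calculation finds C9 with a charge of -0.22 e, beside C7 with a charge of 0.30 e and C5 with a charge of 0.21 e. Which side does the saddle point look like? By the calculated bond orders, the transition state is central. The remaining questions concern energy, and a convention comes in here: unless something else is named, an energy here is an electronic energy at B3LYP-D3/TZVP in the gas phase, and a barrier is counted from the reactant as the data set optimised it on its own. The energies are the RGD1 data set's own, at B3LYP-D3/TZVP; the set assigned the saddle point to this reaction with a trained classifier and reports no path followed from it at a DFT level; bond orders and charges are ours, at B3LYP-D3(BJ)/def2-SVP on the data set's geometries. How high is the barrier for this four-membered arrangement? The calculation gives a 64.8 kcal/mol barrier in electronic energy at B3LYP-D3/TZVP in the gas phase (above the reactant as the data set optimised it on its own). How do the two sides compare? The calculation gives a reaction energy of 23.3 kcal/mol in electronic energy at B3LYP-D3/TZVP in the gas phase (between the molecules of the two sides, each as the data set optimised it on its own). For the way back, the calculation gives a reverse barrier of 41.4 kcal/mol in electronic energy at B3LYP-D3/TZVP in the gas phase (above the product as the data set optimised it on its own).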